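In `c1c(c(C(=O)N(C[CH:9]=[CH2:1])c2[c:4]c3c(cc2)n(c2ccncc23)CC)ccc1)O>>c1cc(O)c(C(N2c3ccc4n(c5ccncc5c4[c:4]3[C@H:9]([CH2:1])C2)CC)=O)cc1`, one bond has to be made, C9-C4, and no bond is drawn as broken. C1-C9, the double bond of the allyl group in the reactant, becomes a single bond in the product. In kind, the step is a five-membered ring closure by an aryl radical onto an allyl group. C4 is the radical carbon of the reactant: a member of the benzene ring, bonded to two ring neighbours and carrying no hydrogen. One neighbour is a ring-fusion carbon. The other bears the amide nitrogen, and that nitrogen carries the allyl group and a benzoyl group with an ortho hydroxyl. C9 is the inner alkene carbon, joined to the methylene group next to nitrogen, and C1 is the terminal methylene carbon. In the product, C9 is a ring atom bonded to C4, and C1 is a methylene group carrying the unpaired electron.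

How close do C9 and C4 come at the saddle point, and how far has C1-C9 stretched there? The allyl double bond has C1-C9 of length 1.33 Å in the path's first minimum. The calculation places C9-C4 at 2.29 Å in the transition state, beside a C1-C9 distance of 1.35 Å at the saddle point. The closed ring has C9-C4 measuring 1.52 Å at the product end of the path, next to C1-C9 at 1.48 Å at the product end.

What does the closure cost in energy? For the energies, the zero is the minimum at the start of the path, with gas-phase electronic energy. Behind the structures and energies stands a neural network potential, OrbMol v2. The calculation returns a 1.7 kcal/mol barrier. Where does the step end? The closure carries a reaction energy of -34.4 kcal/mol, between the minima at either end. The barrier comes from a single initial conformer. The potential stands in for ωB97M-V with def2-TZVPD.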